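How far have the bonds of this step come at its saddle point, and where does that place the step within its class and beside other classes?

As drawn in `c1ccc(O[C:8]2=[CH:6][CH2:9]O[CH2:4]2)cc1>>c1ccc(O[c:8]2[cH:6][cH:9]o[cH:4]2)cc1.[H][H]`, a phenoxy group sits on C8 through its oxygen, C8 carries the ring double bond to C6, and C4 and C9 each stand next to the ring oxygen. The reactant `[CH:6]1=[C:8](Oc2ccccc2)[CH2:4]O[CH2:9]1` is a dihydrofuran that bears this phenoxy group. Its ring has five members, four carbon atoms and one oxygen. The products are `c1ccc(O[c:8]2[cH:6][cH:9]o[cH:4]2)cc1`, a furan with the phenoxy group on the same carbon, and dihydrogen, `[H][H]`. C4 is a methylene carbon between the ring oxygen and C8, and it bears H4 beside its second hydrogen. C9 is a methylene carbon between the ring oxygen and C6, and it bears H9 beside its second hydrogen. C6 bears one hydrogen and stands between C8 and C9, while C8 bears no hydrogen in either structure. The phenyl ring is bonded to the phenoxy oxygen and holds no reacting atom.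

The step drawn here, read from left to right, is a loss of dihydrogen from a five-membered ring (a 1,4-elimination across the ring).

Reading the labels across the arrow, H4-C4 breaks and C9-H9 breaks, and H4-H9 forms. H4 leaves a carbon bonded to the phenoxy-bearing C8, and H9 leaves a carbon bonded to C6, which bears hydrogen. Each of C4 and C9 keeps its second hydrogen and stays bonded to the ring oxygen. The phenoxy oxygen stays on C8. In the ring, C8-C6 drops to a single bond, C4-C8 rises to a double bond and C6-C9 rises to a double bond, as the Kekulé form of the furan shows. The one double bond of the reactant ring has thus become two double bonds in the product ring, and the phenoxy group ends on a carbon with C4 and C6 as its ring neighbours.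

A bond's progress is the share made of its change in Wiberg bond order from end to end of the path; the energies, electronic, in the gas phase, at B3LYP-D3(BJ)/def2-SVP, count from the minimum at the reactant end of the path. The barrier comes to 52.5 kcal/mol, the reaction energy to +14.7 kcal/mol. The saddle point in numbers: H4-H9 1.06 Å (bond order 0.43), H4-C4 1.51 Å (bond order 0.46) and C9-H9 1.51 Å (bond order 0.46). The 128 steps of its class, computed alike, have a median of 47% for how far the three forming and breaking bonds have come at the saddle point, and eight of ten lie between 45% and 55%; here it is 48% on the mean: this step lies inside that span. Of these steps the half with a reaction energy of +10.1 kcal/mol or under has its saddle points at a median of 45%, the other half at 48%: in this class the bonds have come less far at the saddle points of the less uphill steps; this step is of the more uphill half. Three classes, computed alike and ordered by their median reaction energies, each with that median and, behind it, the median of how far the bonds have come at its saddle points: a 1,3-dipolar cycloaddition of a nitrile oxide to an alkyne, 118 steps: -76.2 kcal/mol, 18%; a [3,3]-sigmatropic rearrangement of an allylic cyanate or thiocyanate to an isocyanate or isothiocyanate, 162 steps: -29.8 kcal/mol, 38%; this step's class, 128 steps: +10.1 kcal/mol, 47%. On a next step of this step's class allow for 8 points to either side of the class's median: eight of ten or more of its steps lie within that; less far the less uphill that next step is.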